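Five atoms make up the ring in which the bonds change at the saddle point of `Clc1cccc([C:5]#[N+:9][O-:3])c1.CCO[C:1]#[CH:4]>>CCO[c:1]1[c:5](-c2cccc(Cl)c2)[n:9][o:3][cH:4]1`: C5, N9 and O3 from one molecule, C1 and C4 from the other. As drawn, from left to right, this step is a 1,3-dipolar cycloaddition of a nitrile oxide to an alkyne.

The structures as drawn say a good deal. In `[O-:3][N+:9]#[C:5]c1cccc(Cl)c1` a linear chain runs from C5 through N9 to O3, with a formal positive charge on N9 and a formal negative charge on O3, and C5 carries the chlorophenyl group. In `[CH:4]#[C:1]OCC` a triple bond joins C1 and C4; C1 carries the ethoxy group and C4 keeps its hydrogen. Two bonds must form to reach `CCO[c:1]1[cH:4][o:3][n:9][c:5]1-c1cccc(Cl)c1`: C5-C1 and O3-C4. The new ring then holds the former triple bond C1-C4 and the former triple bond C5-N9, with O3 still joined to N9.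

The saddle point and the minima on both sides were optimised at B3LYP-D3(BJ)/def2-SVP, and every other level in this discussion is a single point on those structures. Three questions are open. How high is the barrier at each level? What reaction energy does each level give? How far does each barrier lie from the value at the geometry's own level? The answers concern this one saddle point and these levels alone.

Here, unless the sentence names something else, read every energy as electronic energy at B3LYP-D3(BJ)/def2-SVP in the gas phase and every barrier as measured from the separated molecules. The level of the optimisation gives a barrier of 11.1 kcal/mol at B3LYP-D3(BJ)/def2-SVP in the gas phase, in electronic energy, above the separated molecules. A single point on its structures yields a barrier of 15.3 kcal/mol at B3LYP/6-31G(d)//B3LYP-D3(BJ)/def2-SVP in the gas phase, in electronic energy, above the separated molecules. The remaining single point comes out at a barrier of 16.9 kcal/mol at ωB97X-D/6-311+G(d,p)//B3LYP-D3(BJ)/def2-SVP in the gas phase, in electronic energy, above the separated molecules.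

Now the other end of the step, the product against the reactants. The optimisation level gives a -85.2 kcal/mol reaction energy at B3LYP-D3(BJ)/def2-SVP in the gas phase, in electronic energy, between the separate, relaxed molecules of the two sides. The next single point yields a -83.0 kcal/mol reaction energy at B3LYP/6-31G(d)//B3LYP-D3(BJ)/def2-SVP in the gas phase, in electronic energy, between the separate, relaxed molecules of the two sides. The last entry in the series is a -85.2 kcal/mol reaction energy at ωB97X-D/6-311+G(d,p)//B3LYP-D3(BJ)/def2-SVP in the gas phase, in electronic energy, between the separate, relaxed molecules of the two sides.

Back at the saddle point, how far does each single-point barrier lie from the value at the level of the optimisation? With B3LYP-D3(BJ)/def2-SVP as the reference, B3LYP/6-31G(d)//B3LYP-D3(BJ)/def2-SVP gives a barrier, counted from the separated molecules, that is 4.2 kcal/mol higher, in electronic energy in the gas phase. For the remaining level, with B3LYP-D3(BJ)/def2-SVP as the reference, ωB97X-D/6-311+G(d,p)//B3LYP-D3(BJ)/def2-SVP gives a barrier, counted from the separated molecules, that is 5.8 kcal/mol higher, in electronic energy in the gas phase.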